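Start with the bonds in this reaction: `O=c1o[cH:7][cH:6][cH:1][cH:9]1.N#Cc1cccc([CH:2]=[CH2:4])c1>>N#Cc1cccc([C@H:2]2[C@H:7]3OC(=O)[C@H:9]([CH:1]=[CH:6]3)[CH2:4]2)c1`. C9-C4 forms and C7-C2 forms, two new bonds, and no bond is drawn as breaking. Look at where they land. C9 stands next to the carbonyl carbon of the ring, C7 stands next to the ring oxygen, C2 carries the benzene ring with its cyano group, and C4 is the methylene end of the alkene. Around them the drawn bonds shift as well: C9-C1 drops to a single bond, C6-C7 drops to a single bond, C4-C2 drops to a single bond, and C1-C6 rises to a double bond. The ester group of the ring stays in the product.

As drawn, from left to right, this step is a Diels-Alder reaction of a 2-pyrone with an alkene.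

So how high is the barrier of this step? And what do you mean when you say "the barrier"? There is one saddle point here, yet you can quote several numbers for it. Which kind of energy are you quoting, and what happens to the number as you walk from one kind to the next?

Let us fix our ground. For what comes, energies are given in electronic energy at ωB97M-V/def2-TZVP//B3LYP-D3(BJ)/def2-SVP in the gas phase, unless something else is named, and a barrier is counted from the separated molecules. The calculation places this saddle point at a barrier of 19.0 kcal/mol in electronic energy above the separated molecules at ωB97M-V/def2-TZVP//B3LYP-D3(BJ)/def2-SVP in the gas phase.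

What does zero-point energy do to that? With it in place, the saddle point stands at a barrier of 20.6 kcal/mol in electronic energy with zero-point energy above the separated molecules at ωB97M-V/def2-TZVP//B3LYP-D3(BJ)/def2-SVP in the gas phase. Seen as a shift, going from electronic energy to electronic energy with zero-point energy at B3LYP-D3(BJ)/def2-SVP in the gas phase raises the barrier, counted from the separated molecules, by 1.6 kcal/mol.

Next stop on your walk is enthalpy. The enthalpy of activation is the enthalpy of the saddle point minus the enthalpy of the separated molecules. For this step you find a barrier of 19.9 kcal/mol in enthalpy above the separated molecules at ωB97M-V/def2-TZVP//B3LYP-D3(BJ)/def2-SVP in the gas phase. Seen as a shift, going from electronic energy to enthalpy at B3LYP-D3(BJ)/def2-SVP in the gas phase moves the barrier, counted from the separated molecules, by 0.9 kcal/mol, which counts as about the same.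

And free energy? Here the saddle point carries a barrier of 34.7 kcal/mol in free energy (harmonic, 1 atm) above the separated molecules at ωB97M-V/def2-TZVP//B3LYP-D3(BJ)/def2-SVP in the gas phase. As a shift, going from electronic energy to free energy (harmonic, 1 atm) at B3LYP-D3(BJ)/def2-SVP in the gas phase raises the barrier, counted from the separated molecules, by 15.7 kcal/mol.

What about the low modes? Give them their own treatment and you arrive at a barrier of 35.2 kcal/mol in free energy (low modes after Grimme, 1 atm) above the separated molecules at ωB97M-V/def2-TZVP//B3LYP-D3(BJ)/def2-SVP in the gas phase.

One choice remains for you, the standard state. The harmonic treatment now comes out as a barrier of 32.8 kcal/mol in free energy (harmonic, 1 M) above the separated molecules at ωB97M-V/def2-TZVP//B3LYP-D3(BJ)/def2-SVP in the gas phase. With the low modes treated after Grimme, you have a barrier of 33.3 kcal/mol in free energy (low modes after Grimme, 1 M) above the separated molecules at ωB97M-V/def2-TZVP//B3LYP-D3(BJ)/def2-SVP in the gas phase.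

Where does the step lead?

The path shows a reaction energy of -15.1 kcal/mol in electronic energy between the minima at the two ends of the path at B3LYP-D3(BJ)/def2-SVP in the gas phase.

The step has a reaction energy of -22.5 kcal/mol in electronic energy between the minima at the two ends of the path at ωB97M-V/def2-TZVP//B3LYP-D3(BJ)/def2-SVP in the gas phase.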